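Look first at what sits around the reacting atoms in these two structures: `Nc1[c:7]c(c(cc1)[C@]1(C(=O)Nc2c1ccc(C(F)(F)F)c2)O)OC[CH:9]=[CH2:8]>>c1(cc2c([C@](O)(C(=O)N2)c2c3[c:7](c(cc2)N)[CH2:8][CH:9]CO3)cc1)C(F)(F)F`. C7 is a ring carbon that carries the radical, flanked by the carbon with the amino group and the carbon with the allyloxy group. C8 is the terminal methylene of the allyl group, and its neighbour C9 is the inner alkene carbon.

Which bonds change? C8-C7 forms, and C8-C9 becomes a single bond, which leaves the radical on C9 in the product.

The step is an attack of an aryl radical on an allyl group that makes a six-membered ring.

What would you say from the structures alone? The forecaster reasoned that an aryl radical would be very reactive and poorly stabilised. It argued that a strong carbon-carbon bond would form at the expense of a pi bond, so the transition state should be early with a long forming bond. The forecaster thought that the short tether should add to the intrinsic barrier of such an addition, because the linker would have to twist for the radical orbital to reach C8. Freezing the rotors of the allyl chain should cost extra free energy on top of the electronic barrier. The forecaster pictured an early transition state compressed somewhat by the tether.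

Now to the geometries. In the reactant you see C8-C9 measuring 1.32 Å at the reactant end of the path. The saddle point has C8-C7 of length 2.33 Å in the transition state, alongside C8-C9 measuring 1.34 Å at the transition state. As for the forming bond, the guess of 2.25 Å for C8-C7 came out 0.08 Å too short. In the optimised product you find C8-C7 measuring 1.51 Å at the path's end, alongside C8-C9 measuring 1.48 Å at the path's product end.

Next, the energies: barriers start from the path's first minimum, in gas-phase free energy (298 K and 1 atm, low modes after Grimme). OrbMol v2 (a neural network potential) provided the energies and geometries.

How high is the climb? The computation shows a barrier that comes to 7.7 kcal/mol. The blind guess of 9.5 kcal/mol for the barrier turned out 1.8 kcal/mol too high. The path began from one starting conformer.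

And where does the step come to rest? Here you have a reaction energy that comes to -38.2 kcal/mol from the first minimum to the last. The potential approximates ωB97M-V in def2-TZVPD.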